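`c1c(C#CC)cc(cn1)-c1csc([C@@]23[C@@H]([CH2:1][N:4]([C:2]([c:5]4[cH:6]ccc(F)c4)=[O:7])[CH2:3]2)C(=O)N(C)/C(N3)=N/[H])c1`

I start with the rings. A six-membered cyclic guanidine ring shares a carbon-carbon edge with a five-membered pyrrolidine ring. That edge runs from a quaternary carbon to a carbon bearing hydrogen. The quaternary carbon carries a thiophene, the thiophene carries a pyridine, and the pyridine carries a propynyl group. The pyrrolidine nitrogen carries a fluorobenzoyl group, with the fluorine meta to C5.

`c1c(C#CC)cc(cn1)-c1csc([C@@]23[C@@H]([CH2:1][N:4]([C:2]([c:5]4[cH:6]ccc(F)c4)=[O:7])[CH2:3]2)C(=O)N(C)/C(N3)=N/[H])c1`

The moving part is C2-N4. N4 holds C1, C3 and C2. C2 holds O7 and C5. C3 is bonded to the quaternary carbon, and C1 to the ring-fusion carbon bearing hydrogen. No bond forms or breaks: this is a rotation about the carbon-nitrogen bond of a tertiary amide. I want numbers for this turn, and I note where they come from. A neural network potential named OrbMol v2 yielded the energies and structures.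

The forecaster saw the drawing, the type of step and a note on the start, and no number. The forecaster reasoned that the partial double-bond character of C2-N4 was the main thing lost on turning, and that the aryl group, twisted out of the amide plane, already competed with nitrogen for the carbonyl and made benzamides somewhat easier to rotate than simple alkyl amides. The forecaster judged that the meta fluorine would add only a little, that the five-membered ring tied C1 and C3 back and left little steric relief at the saddle point, and that the isolated polar ground state gained no extra stabilisation. At the transition state, the forecaster pictured the nitrogen lone pair lying roughly perpendicular to the carbonyl system and N4 pyramidalising, which would stretch the axis. The forecaster then noted that the rotamers differed only in which ring methylene faced the oxygen and which faced the aryl ring, with C3 beside the crowded quaternary carbon and C1 beside a carbon bearing only hydrogen. In the end state the aryl ring faced the less crowded C1 side and the oxygen sat beside C3, perhaps with a mild attraction to nearby hydrogens, and the forecaster therefore judged the end slightly lower in energy.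

Now I follow the atoms. C1 and C3 trade places: C1 is on the side of O7 before the turn, C3 after the turn. Before the turn the torsion angle O7-C2-N4-C3 is about -160°, at the saddle point 63°, after the turn about -5°. The torsion angle O7-C2-N4-C1 goes from about -10° through -62° at the transition state to about -160°. At the transition state both groups on N4 lean toward O7, one on each face of the carbonyl plane. C2-N4 goes from 1.36 Å through 1.44 Å at the transition state to 1.36 Å. The guess of 1.44 Å for the axis at the saddle point met the computed value. The angle sum at N4 goes from 354° before the turn to about 335° in the transition structure and to 357° after the turn. Then I look at the aryl end. The group joined through C2-C5 turns as well. At the saddle point the twist about C2-C5 (zero when flat) comes to about 15°; it is about 45° before the turn and about 45° after the turn. C2-C5 is 1.50 Å before the turn, 1.49 Å in the transition state and 1.50 Å after the turn. I keep one limit in view. Only one of the two paths over the top was followed. Then I turn to the energies. OrbMol v2 approximates ωB97M-V/def2-TZVPD. I fix my zero before reading anything. Numbers mean gas-phase electronic energy, measured from the first minimum. The computation finds a 15.1 kcal/mol barrier. One initial conformer stands behind the barrier. I also read 14.0 kcal/mol for the reverse step. The second minimum sits 1.1 kcal/mol above the first. The guess for the barrier, 15.0 kcal/mol, turned out 0.1 kcal/mol too low. The guess of -0.4 kcal/mol for the end minus the start lay 1.5 kcal/mol too low.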